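`CC(C)[C:10]#[N+:2][C-:8](C)[CH:9]=[C:5](C)[CH3:6]>>CC(C)/[CH:10]=[N:2]/[C:8](C)=[CH:9]\[C:5](C)=[CH2:6]`

`C[C:5]([CH3:6])=[CH:9][C-:8](C)[N+:2]#[C:10]c1ccc(C#N)cc1>>C[C:5](=[CH2:6])/[CH:9]=[C:8](C)\[N:2]=[CH:10]\c1ccc(C#N)cc1`

The two reactions shown share their class: either one, taken from left to right as drawn, is a [1,6] shift of hydrogen from a methyl group, cis to the dipole on the far carbon of the vinyl group, to the nitrile carbon of a C-vinyl nitrile ylide, giving a 2-azatriene.

The isopropyl member and the 4-cyanophenyl member share one chain of six atoms, C10, N2, C8, C9, C5 and C6, with a methyl group on C8 and another on C5. On the left-hand side of each reaction stands the nitrile ylide: C10 is the nitrile carbon, N2 next to it carries the formal plus charge, C8 carries the formal minus charge, and C6 is a methyl carbon with H6 among its three hydrogens. On the right-hand side stands an uncharged open chain with a methylene end at C6 and the former H6 on C10. In both members the new bond is H6-C10, and H6-C6 is gone. C6-C5 rises to a double bond, C9-C8 rises to a double bond, and C5-C9 drops to a single bond. The triple bond from the nitrile carbon to its nitrogen is a double bond on the right-hand side. The one group that is changed stands on C10, directly on an atom whose bonds change, on both sides of the reaction: an isopropyl group in the isopropyl member, a 4-cyanophenyl group in the 4-cyanophenyl member. The cyano group of the 4-cyanophenyl group stands on the ring carbon opposite the one bonded to C10, away from the atoms whose bonds change.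

Either member's reaction energy is a difference between the reactant and the product, each at its lowest located minimum: right-hand side less left-hand side; what is compared throughout is the electronic reaction energy at B3LYP-D3(BJ)/def2-SVP; two reaction energies within 1.0 kcal/mol of each other are too close to call; otherwise the more negative one is named as the lower; the four numbers rest on the structures optimised in the gas phase. The reaction energies in the gas phase are -22.6 kcal/mol (the isopropyl member) and -25.6 kcal/mol (the 4-cyanophenyl member): the 4-cyanophenyl member is lower in reaction energy by 3.0 kcal/mol. For the reaction energy in a conductor-like polarizable continuum model of toluene the calculation returns -22.5 kcal/mol for the isopropyl member and -25.2 kcal/mol for the 4-cyanophenyl member: the 4-cyanophenyl member is lower in reaction energy by 2.7 kcal/mol. On paper, the 4-cyanophenyl member's reaction forwards and the isopropyl member's backwards add up to an exchange, whose energy is the 4-cyanophenyl member's reaction energy less the isopropyl member's. Putting the conductor-like model of toluene in place of the gas phase shifts the isopropyl member's reaction energy by +0.1 kcal/mol and the 4-cyanophenyl member's by +0.4 kcal/mol: the difference goes from -3.0 kcal/mol to -2.7 kcal/mol, a change of 0.3 kcal/mol. Within the class (123 counted pairs from 113 reactions), signs aside, the median is 0.2 kcal/mol for a reaction energy's shift and 0.2 kcal/mol for a difference's change, and 0.3 kcal/mol bounds the change in eight pairs out of ten; of 88 pairs with a lower member in the gas phase, that member is still the lower in the conductor-like model of toluene in 82, the other one in none, and the call is too close in 6; this pair was itself counted for the class. Looking ahead to the next pair of this class, no correction is applied: the difference in the gas phase is taken over in the conductor-like model of toluene, and eight times out of ten that misses by 0.3 kcal/mol or less; of the 88 ranked pairs the ranking survives in 82; here the difference is no steadier than a single reaction energy, whose median shift is 0.2 kcal/mol against 0.2 kcal/mol; what is measured is the change of medium, not the error of the continuum model. Carried over unchanged, this pair's difference would be off by 0.3 kcal/mol, within the 0.3 kcal/mol allowed; in the gas phase as in the conductor-like model of toluene, the lower reaction energy belongs to the 4-cyanophenyl member.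

How often such an estimate holds was counted on some computed cases of the class; for further cases it may hold less often.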